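Look at the reactant, `C=C(C)/[C:3](=[N:1]/[CH:6]=C)[OH:8]`, before anything else. C3 carries three things: the hydroxyl oxygen O8, an isopropenyl group, and a double bond to N1. N1 in turn is bonded to C6, which belongs to a vinyl group. The products are `C=[CH:6][OH:8]` and `C=C(C)[C:3]#[N:1]`. Which bonds have to change? C6-O8 forms, N1-C6 breaks, C3-O8 breaks, and C3 and N1 are joined by a triple bond in the nitrile product. The reacting atoms C3, N1, C6 and O8 make a ring of four atoms at the transition state.

What would you say from the drawing alone? The forecaster reasoned that a tight four-membered ring with no hydrogen transfer should cost a great deal. It reasoned that the vinylic carbon would be a poor place for oxygen to attack. The forecaster argued that two sigma bonds are given up for one, with only the new pi bond of the cyano group as compensation. The forecaster thought that the isopropenyl group could support cationic character at C3, so that the oxygen should leave like hydroxide. It reasoned that O8 would have to swing away from C3 to reach C6. The forecaster expected C3-O8 to be strongly stretched and N1-C6 only moderately so, and it expected C3-O8 to be the further along of the two.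

The saddle point and the energies are the RGD1 data set's: electronic energies at B3LYP-D3/TZVP in the gas phase, each side as the set optimised it, each molecule on its own. The set assigned the saddle point to this reaction with a trained classifier and reports no path followed from it at a DFT level. Bond orders (Wiberg, IAO basis) and IAO charges are ours, at B3LYP-D3(BJ)/def2-SVP on the set's geometries.

How long are the three bonds at the saddle point? The optimised structure has 1.70 Å for C6-O8 and 1.80 Å for N1-C6 and 1.72 Å for C3-O8 at the transition state. On the bond to nitrogen: the forecast of 1.65 Å for N1-C6 is 0.15 Å shorter than the calculated value and counts as a hit. The forecast of 2.10 Å for C3-O8 is 0.38 Å longer than the calculated value.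

How far has each bond come? In bond-order terms, C6-O8 stands at 54% of its change in bond order, and N1-C6 stands at 51% of its change in bond order. C3-O8 stands at 51% of its change in bond order. You can set the forming bond beside the nitrogen one: C6-O8 and N1-C6 are about equally far along at the transition state. As for the two breaking bonds, the blind forecast that C3-O8 would be further along than N1-C6 at the transition state stays open: the calculation does not settle it. Where does that place the saddle point between the two sides? The transition state is central.

Now, how high is it? The calculation finds a barrier above the reactant that comes to 85.2 kcal/mol. Concerning that height, the blind forecast of 84.0 kcal/mol for the barrier lies 1.2 kcal/mol under the calculated value and counts as a hit. For the two sides you get a reaction energy that comes to 11.3 kcal/mol. And the way back? It has a reverse barrier of 73.9 kcal/mol above the separate products.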